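`[N-:5]=[N+:1]=[O:9].C/[CH:8]=[CH:3]/C1OCCO1>>C[C@H:8]1[O:9][N:1]=[N:5][C@@H:3]1C1OCCO1`

`[N-:5]=[N+:1]=[O:9].C/[CH:8]=[CH:3]/CC#N>>C[C@@H:8]1[O:9][N:1]=[N:5][C@H:3]1CC#N`

Each of the two reactions drawn here, read from left to right, is a 1,3-dipolar cycloaddition of nitrous oxide to an alkene.

Both reactions start from nitrous oxide, a three-atom chain N5, N1, O9 with a formal negative charge on N5 and a formal positive charge on N1. Both also use a trans alkene, with C8 and C3 as its two double-bonded carbons and a methyl group on C8. Two new bonds form in each case: O9-C8 and N5-C3. The O9-N1 bond drops to a single bond and the C8-C3 bond drops to a single bond; neither bond breaks as drawn. The one change sits on C3, an atom that gains a bond. In the 1,3-dioxolan-2-yl member, C3 carries a saturated five-membered ring with two oxygens, attached through the carbon between those oxygens. In the cyanomethyl member, C3 carries a methylene bearing a cyano group. Each product is a five-membered ring of C8, O9, N1, N5 and C3, with a nitrogen-nitrogen double bond between N1 and N5, the methyl group on C8 and the changed group on C3. The 1,3-dioxolan-2-yl member's product holds two five-membered rings, joined by a single bond from C3.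

For either member a barrier is the height above the separated molecules; no lower barrier is named where the two lie within 1.0 kcal/mol; every barrier below is an electronic energy in the gas phase; one set of geometries, from B3LYP-D3(BJ)/def2-SVP, serves both levels. At B3LYP-D3(BJ)/def2-SVP the barrier is 22.2 kcal/mol for the 1,3-dioxolan-2-yl member and 23.8 kcal/mol for the cyanomethyl member, a gap of 1.6 kcal/mol with the 1,3-dioxolan-2-yl member as the lower. The 1,3-dioxolan-2-yl member's barrier stands at 27.4 kcal/mol and the cyanomethyl member's at 29.3 kcal/mol at ωB97M-V/def2-TZVP, a gap of 1.9 kcal/mol with the 1,3-dioxolan-2-yl member as the lower. With the change of level the 1,3-dioxolan-2-yl member's barrier moves by +5.2 kcal/mol and the cyanomethyl member's by +5.5 kcal/mol; with its sign, as the cyanomethyl member's barrier less the 1,3-dioxolan-2-yl member's, the gap reads +1.6 kcal/mol and then +1.9 kcal/mol: a move of 0.3 kcal/mol. Taking the counted pairs of the class together, 214 pairs of 201 reactions, a single barrier moves by a median of 5.4 kcal/mol, the gap of a pair by a median of 0.4 kcal/mol, signs left aside; eight of ten gaps stay within 0.9 kcal/mol; of the 120 pairs whose gap is called at B3LYP-D3(BJ)/def2-SVP, the order at ωB97M-V/def2-TZVP is the same in 100, the reverse in none and too close to call in 20; this pair is one of those counted. Turning to a further pair of the class, the gap at B3LYP-D3(BJ)/def2-SVP carries over to ωB97M-V/def2-TZVP as it is, within 0.9 kcal/mol in eight cases of ten; the barriers themselves move at least twice as far: 5.4 kcal/mol in the median against 0.4 kcal/mol; none of these numbers says how accurate either level is. The gap of this pair moves by 0.3 kcal/mol, which lies within the 0.9 kcal/mol that covers eight cases of ten; the order of the two holds, with the 1,3-dioxolan-2-yl member the lower at B3LYP-D3(BJ)/def2-SVP as at ωB97M-V/def2-TZVP.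

How often such an estimate holds was counted on some computed cases of the class; for further cases it may hold less often.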